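Bonds first: what has to be made and what has to give way in `C[C:6]#[N+:3][S-:1].CC[C:4](C=O)=[CH2:9]>>CC[C@@:4]1(C=O)[C:6](C)=[N:3][S:1][CH2:9]1`? As drawn, from left to right, this step is a 1,3-dipolar cycloaddition of a nitrile sulfide to an alkene. Two bonds form, C6-C4 and S1-C9. Does anything break outright? No: the two remaining changes are changes of order. C6-N3, a triple bond in the reactant, drops to a double bond, and C4-C9, the alkene double bond, drops to a single bond.

Now look at the molecules you start from. The first, `C[C:6]#[N+:3][S-:1]`, is the nitrile sulfide, and it brings a chain of three reacting atoms. C6 carries a methyl group and is triply bonded to N3; N3 bears a formal positive charge, and S1, at the end of the chain, a formal negative charge. The second, `[CH2:9]=[C:4](C=O)CC`, is the alkene. What sits on its two reacting carbons? C4 carries an ethyl group and an aldehyde group, and C9 is a methylene end with two hydrogens.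

Which end meets which? As drawn, the carbon C6 joins the substituted carbon C4, and the sulfur S1 joins the methylene end C9. In the transition state of this step, the aldehyde's carbonyl group is s-trans to the reacting C4-C9 double bond.

What do you get? A five-membered ring of C4, C6, N3, S1 and C9, with the formal charges gone. C4 is now a stereocentre that bears the ethyl group, the aldehyde group and its two ring neighbours, and C6 bears the methyl group and the double bond to N3.

Both barriers are electronic energies in the gas phase, counted from the complex of the two partners, on geometries from B3LYP-D3(BJ)/def2-SVP. From the separated molecules this step's barrier at B3LYP/def2-SVP reads 9.4 kcal/mol; they first bind to a complex 3.1 kcal/mol below them, and from that complex the barriers here are counted. The depth of the complex is no sharp number here: in a double-zeta basis close partners borrow each other's basis functions, and that lowers both the complex and the transition state by a few kcal/mol against the separated molecules. At B3LYP/def2-SVP this step's barrier is 12.5 kcal/mol, at B3LYP-D3(BJ)/def2-SVP 9.6 kcal/mol: a move by -2.9 kcal/mol. The 667 steps of its class computed alike show -2.7 kcal/mol in the median for that change, eight of ten between -3.8 kcal/mol and -1.2 kcal/mol: this step lies inside that span. Add the class's median to a barrier at B3LYP/def2-SVP: in eight of ten or more of these steps the sum lay within 1.5 kcal/mol of the barrier at B3LYP-D3(BJ)/def2-SVP; on a next step of the class allow for as much. This step's own sum, 9.8 kcal/mol, misses its barrier at B3LYP-D3(BJ)/def2-SVP by 0.2 kcal/mol: within the allowance; without the median added the miss is 2.9 kcal/mol; this step is itself among the 667 steps counted.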